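`Br/[CH:9]=[CH:8]/[CH:7]=[CH2:1].C[N:6]=[O:3]>>C[N:6]1[C@H:9](Br)[CH:8]=[CH:7][CH2:1][O:3]1`

`[CH2:9]=[CH:8][CH:7]=[CH2:1].C[N:6]=[O:3]>>C[N:6]1[CH2:9][CH:8]=[CH:7][CH2:1][O:3]1`

The two reactions shown share their class: either one, taken from left to right as drawn, is a hetero-Diels-Alder reaction of a diene with a heterodienophile.

The single change between the two structures is the group on C9: a bromine atom in the bromo member, a hydrogen atom in the hydrogen member. On the left-hand side of each reaction stand two molecules: an open-chain diene running from C9 through C8 and C7 to C1, with double bonds C9-C8 and C7-C1, and a partner whose N6 bears a methyl group and is double-bonded to O3. On the right-hand side stands one molecule, a six-membered ring of N6, C9, C8, C7, C1 and O3. The right-hand side has two new bonds, C9-N6 and C1-O3. No bond between two atoms is gone: C9-C8, C7-C1 and N6-O3 each drop to a single bond, and C8-C7 rises to a double bond. The changed group sits directly on an atom whose bonds change: on the left-hand side on the diene's end carbon C9, on the right-hand side on the ring carbon C9, bonded to N6.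

The same structures, optimised at B3LYP-D3(BJ)/def2-SVP, are used for both kinds of energy, and the harmonic frequencies come from that level; reaction energies are ranked with their signs, the more negative being the lower, and not ranked at 1.0 kcal/mol or less apart; the reaction energies compared come from the single level B3LYP-D3(BJ)/def2-SVP, for the gas phase; either member's reaction energy is a difference between the separate, relaxed molecules of the two sides: right-hand side less left-hand side; the zero-point-corrected energy of a molecule is its electronic energy together with what its harmonic vibrations hold at absolute zero.

For the reaction energy in electronic energy the calculation returns -43.6 kcal/mol for the bromo member and -36.1 kcal/mol for the hydrogen member; the difference comes to 7.5 kcal/mol, and the lower value belongs to the bromo member.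

In the zero-point-corrected energy, -37.8 kcal/mol is computed as the reaction energy of the bromo member, -30.3 kcal/mol as that of the hydrogen member, so that the bromo member lies 7.5 kcal/mol lower.

Subtracting the bromo member's reaction energy from the hydrogen member's gives the energy of a formal exchange: the hydrogen member's reaction forwards, the bromo member's backwards.

The bromo member's reaction energy shifts by +5.8 kcal/mol between electronic energy and the zero-point-corrected energy; the hydrogen member's shifts by +5.8 kcal/mol; the difference is +7.5 kcal/mol both times: unchanged to the tenth.

The count for this class covers 479 pairs built from 470 reactions: the median shift of a reaction energy is 5.2 kcal/mol in size, the median change of a difference 0.2 kcal/mol; eight in ten differences change by 0.4 kcal/mol or less; a lower member can be named in electronic energy in 337 pairs: in the zero-point-corrected energy the same member is lower in 329, the other in none, and the call is too close in 8; this pair is part of that count.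

If the pair is a new one of this class, the difference in electronic energy is kept as the estimate in the zero-point-corrected energy, with 0.4 kcal/mol either way covering eight cases out of ten; the lower member stays the lower in 329 of 337 pairs that can be ranked; for a single reaction energy the median shift is 5.2 kcal/mol, two times the difference's 0.2 kcal/mol or more; agreement between the two settings is counted; the accuracy of the harmonic treatment is a separate matter.

In this pair the difference is the same to the tenth at both settings, within the rule's 0.4 kcal/mol; and the bromo member keeps the lower reaction energy from electronic energy to the zero-point-corrected energy.

How often such an estimate holds was counted on some computed cases of the class; for further cases it may hold less often.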